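`O=[C:5]1C[CH:3]([NH2:8])[NH:6]1`

Bonds to track, by label: C5-N8, C5-N6, N8-C3 and C3-N6, all in `O=[C:5]1C[CH:3]([NH2:8])[NH:6]1>>[H]/[N:6]=[CH:3]/C[C:5](=O)[NH2:8]`. Sorted by what happens to the bonds, this step stands with steps that start from one molecule, from a public data set, recomputed alike, in which likewise a carbon-nitrogen bond forms, two carbon-nitrogen bonds break and a carbon-nitrogen single bond becomes a double bond. The class takes in which changing bonds share an atom and leaves out all else in a structure; in size the members go up to 10 non-hydrogen atoms.

The reactant is a lactam: a ring of four atoms as drawn, running C5, N6, C3 and a methylene carbon that is bonded back to C5. C5 is the carbonyl carbon, double-bonded to its oxygen, so C5-N6 is the amide bond of the lactam. N6 carries one hydrogen and is also bonded to C3. C3 carries one hydrogen and an amino group, whose nitrogen is N8, with two hydrogens of its own. In the step, C5-N8 forms, a new bond from the amino nitrogen to the carbonyl carbon. C5-N6 breaks, which opens the ring, and N8-C3 breaks, which parts the amino nitrogen from C3. C3-N6 rises to a double bond. At the saddle point the reacting atoms C3, N6, C5 and N8 form a ring of four atoms. The product is an open chain with two new groups: an imine at C3 and N6, with one hydrogen on each of these atoms, and a primary amide at C5, where N8 now stands beside the carbonyl oxygen.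

Electronic energies in the gas phase, barriers from the minimum at the reactant end of the path; both levels on geometries from B3LYP-D3(BJ)/def2-SVP. At B3LYP-D3(BJ)/def2-SVP this step's barrier is 67.3 kcal/mol, at ωB97M-V/def2-TZVP 67.4 kcal/mol: a move by +0.1 kcal/mol. For that change the class's median is +0.1 kcal/mol over 162 steps computed alike; eight of ten lie between -2.4 kcal/mol and +4.5 kcal/mol; this step lies inside that span. From B3LYP-D3(BJ)/def2-SVP to ωB97M-V/def2-TZVP the class hardly moves in the median, by +0.1 kcal/mol; a next step of this class computed alike is best given the allowance: 4.4 kcal/mol around its barrier at B3LYP-D3(BJ)/def2-SVP with the median added, which held for eight of ten or more of the counted steps. Left as it stands, this step's 67.3 kcal/mol at B3LYP-D3(BJ)/def2-SVP lies 0.1 kcal/mol from its barrier at ωB97M-V/def2-TZVP; the class's median added gives a sum of 67.4 kcal/mol, 0.0 kcal/mol away: within the allowance. This step is one of the 162 steps counted.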